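What does one group on the nitrogen do to this ring closure when the atoms that bond are the same in both reactions? The cyclopropyl member, as drawn: `C1CC1[N+:2](=[CH2:7])[O-:1].COC(=O)C[C:4]#[CH:8]>>COC(=O)C[C:4]1=[CH:8][CH2:7][N:2](C2CC2)[O:1]1`. The ethyl member: `CC[N+:2](=[CH2:7])[O-:1].COC(=O)C[C:4]#[CH:8]>>CC[N:2]1[CH2:7][CH:8]=[C:4](CC(=O)OC)[O:1]1`. The alkyne partner `C#CCC(=O)OC` is identical in both, and the only swap is the group on N2: a three-membered ring held by one of its carbons, or a two-carbon chain.

Reading the drawing, note to self: N2 carries the formal plus and O1 the formal minus, and C7 is the methylene end, double-bonded to N2. Two bonds form. C7-C8 joins the methylene end to the terminal alkyne carbon. O1-C4 joins the oxygen to the alkyne carbon that bears the ester arm. C7-N2 drops to a single bond, and C4-C8 drops from a triple to a double bond. The product has a five-membered ring of O1, N2, C7, C8 and C4, and both formal charges are gone.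

Where does the swapped group sit? On N2, an atom that gets no new bond as drawn. N2 stands directly between C7 and O1, though, and each of those two does get one. The group is therefore next to an atom of the reacting ring, one atom away from both bond-making ends.

Three open questions. Does the barrier move with the group? Does either new bond get further in one member than in the other at the saddle point? Does the end of the step shift?

Energies now: here the level is ωB97M-V/def2-TZVP//B3LYP-D3(BJ)/def2-SVP in the gas phase, energies are told in electronic energy and a barrier is measured from the separated molecules, save where something else is named. For the barrier, going from the ethyl member to the cyclopropyl member raises the barrier in electronic energy above the separated molecules at ωB97M-V/def2-TZVP//B3LYP-D3(BJ)/def2-SVP in the gas phase by 2.7 kcal/mol, from 8.6 kcal/mol to 11.3 kcal/mol.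

On to each member's saddle point, where the reacting atoms form a ring of five atoms. The bond orders are of Wiberg's kind, in the IAO basis, at B3LYP-D3(BJ)/def2-SVP. Where on the path does each member's saddle point lie? In the calculation, the transition state is early in both members.

C7-C8 and O1-C4 both matter here, each one atom removed from N2, and then how evenly the pair moves. Set side by side, the two members are about the same in the mean share of their change in bond order that the two forming bonds have made, the share of its change in bond order that C7-C8 has made, the share of its change in bond order that O1-C4 has made and the synchronicity, all at the transition state.

Now the end of the step, the two rings `COC(=O)C[C:4]1=[CH:8][CH2:7][N:2](C2CC2)[O:1]1` and `CC[N:2]1[CH2:7][CH:8]=[C:4](CC(=O)OC)[O:1]1`, with the group still on N2. For these, the reaction energy in electronic energy between the separate, relaxed molecules of the two sides at ωB97M-V/def2-TZVP//B3LYP-D3(BJ)/def2-SVP in the gas phase for the ethyl member, -54.2 kcal/mol, and that for the cyclopropyl member, -54.5 kcal/mol, are about the same.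

Back to the barriers for a final check, this time at the geometry's own level: the barrier in electronic energy above the separated molecules at B3LYP-D3(BJ)/def2-SVP in the gas phase for the ethyl member, 3.0 kcal/mol, is lower than that for the cyclopropyl member, 5.4 kcal/mol.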